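`C[C:7](=O)[CH:1]1[N:3]=[C:5]1C>>C[C:7](=O)[C:5]1(C)[N:3]=[CH:1]1`. The reactant is a three-membered ring of two carbons and one nitrogen with a carbon-nitrogen double bond; one ring carbon carries an acetyl group and a hydrogen, the other a methyl group. In the product the acetyl group stands on the methyl-bearing ring carbon, and the double bond is drawn to the other carbon. C7-C5 forms and C1-C7 breaks.

Reactant end of the path, transition state, product end: in that order, the labelled atoms' IAO charges, at B3LYP-D3(BJ)/def2-SVP, in e: C7 0.37, 0.32, 0.37; C1 -0.13, 0.02, 0.04; N3 -0.24, -0.21, -0.22; C5 0.20, 0.20, 0.04. C1 is the ring carbon that carries the hydrogen and, in the reactant, the acetyl group, with the ring nitrogen N3 as its neighbour; among the labelled atoms C1 has become more positive by 0.15 e on the way to the transition state, more than any other. Of the whole shift in charge on the labelled atoms about half lies before the transition state.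

Bond by bond, the Wiberg order (IAO basis, at B3LYP-D3(BJ)/def2-SVP) at the reactant end of the path, the transition state, the product end: C7-C5 0.02, 0.71, 0.97; C1-C7 1.00, 0.66, 0.02; C1-N3 0.88, 1.42, 1.97; C5-N3 1.91, 1.42, 0.86. C7 is the carbonyl carbon of the acetyl group, and C5 is the ring carbon that bears the methyl group; among the bonds that form or break the one furthest along at the transition state is C7-C5, which forms, at 72% of its change in bond order; the one least far along is C1-C7, which breaks, at 34%. A synchronicity of 1 would mean that the bonds that form or break (C7-C5 and C1-C7) have all gone through the same share of their change in bond order at the transition state; it is 0.64, and the bonds that only change their order are not counted in it. Added up over the changing bonds that end at one atom, the Wiberg orders at the reactant end of the path, at the transition state and at the product end come to: C1 (C1-C7 and C1-N3): 1.88, 2.08, 1.99, at the transition state neither lowest nor highest by as much as 0.10. For the passage of the acetyl group from one ring carbon to the other the calculation gives a barrier of 69.0 kcal/mol in electronic energy above the minimum at the reactant end of the path at ωB97M-V/def2-TZVP//B3LYP-D3(BJ)/def2-SVP in the gas phase.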